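`C[C:2]#[N+:9][N-:5]c1ccccc1.C[CH:8]=[CH2:4]`

Look first at the atoms that carry the new bonds. C2 bears a methyl group and is joined to N9, which has the formal positive charge. N5, next to N9, has the formal negative charge and bears the phenyl group. In the other partner, C8 bears a methyl group and C4 is a bare methylene end. Written out, the step runs `C[C:2]#[N+:9][N-:5]c1ccccc1.C[CH:8]=[CH2:4]>>C[C:2]1=[N:9][N:5](c2ccccc2)[C@H:8](C)[CH2:4]1`.

As drawn, from left to right, this step is a 1,3-dipolar cycloaddition of a nitrile imine to an alkene.

Which bonds change? Two bonds form, C2-C4 and N5-C8, while C2-N9 drops to a double bond and C4-C8 drops to a single bond. The drawn product holds a ring of five atoms: C2, N9, N5, C8 and C4.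

Where do the structures come from? The saddle point and the minima on both sides were optimised at B3LYP-D3(BJ)/def2-SVP, and each other level here is a single point on those structures. You can now ask two things. How high is the barrier at each level? And how far does the number differ from one level to the next? What follows is electronic energy at B3LYP-D3(BJ)/def2-SVP in the gas phase, with each barrier counted from the separated molecules, wherever nothing else is named.

Take the shifts before the barriers. What does the dispersion term do? At B3LYP-D3(BJ)/def2-SVP, in electronic energy, the D3(BJ) dispersion term lowers the barrier, counted from the separated molecules, by 7.0 kcal/mol. What about a second level in the same basis set? With B3LYP-D3(BJ)/def2-SVP as the reference, PBE0-D3(BJ)/def2-SVP//B3LYP-D3(BJ)/def2-SVP moves the barrier, counted from the separated molecules, by no more than 0.2 kcal/mol, in electronic energy in the gas phase: the two values count as about the same. And with another functional and another basis set at once? With B3LYP-D3(BJ)/def2-SVP as the reference, ωB97X-D/def2-TZVP//B3LYP-D3(BJ)/def2-SVP gives a barrier, counted from the separated molecules, that is 4.8 kcal/mol higher, in electronic energy in the gas phase.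

Now the barriers themselves, in that same order. Your reference is a barrier of 2.0 kcal/mol at B3LYP-D3(BJ)/def2-SVP in the gas phase, in electronic energy, above the separated molecules. Leave the dispersion term out, and you are looking at a barrier of 9.0 kcal/mol at B3LYP/def2-SVP//B3LYP-D3(BJ)/def2-SVP in the gas phase, in electronic energy, above the separated molecules.

The next level comes with two numbers, one for each zero. They are a barrier of 1.8 kcal/mol at PBE0-D3(BJ)/def2-SVP//B3LYP-D3(BJ)/def2-SVP in the gas phase, in electronic energy, above the separated molecules, and a barrier of 8.4 kcal/mol at PBE0-D3(BJ)/def2-SVP//B3LYP-D3(BJ)/def2-SVP in the gas phase, in electronic energy, above the complex of the two partners. One caution: in a basis of this size each partner borrows the other's basis functions once the two are close, which lowers the complex and the transition state by a few kcal/mol against the separated molecules (basis-set superposition).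

One level remains, the one with the new basis set. There the saddle point stands at a barrier of 6.8 kcal/mol at ωB97X-D/def2-TZVP//B3LYP-D3(BJ)/def2-SVP in the gas phase, in electronic energy, above the separated molecules.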